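The bonds to make and break in `CC[C:8]([CH2:6]C)([O-:4])[C:3](C(OC)OC)=[O:2]>>CC[C:8](=[O:4])[C@:3](C(OC)OC)([CH2:6]C)[O-:2]` are C6-C3, which forms, and C8-C6, which breaks. C6 carries its methyl group with it, so an ethyl group leaves C8 and arrives on C3. C8 keeps its second ethyl group, and C3 keeps the dimethoxymethyl group. Then O4-C8 rises to a double bond and C3-O2 drops to a single bond, and the formal negative charge passes from O4 to O2. The step drawn here, read from left to right, is an alpha-ketol rearrangement of an alkoxide, a carbon group passing from the carbinol carbon to the carbonyl carbon.

How high is the pass between the two alkoxides? One saddle point has several correct answers to this. Which kind of energy is quoted, at which level, and in which medium? How far apart do the numbers lie? A starting convention comes before any of them. The setting, unless another is named: electronic energy, ωB97M-V/def2-TZVP//B3LYP-D3(BJ)/ma-def2-SVP (with p functions on hydrogen), a conductor-like polarizable continuum model of water, with a barrier measured from the reactant at its lowest located minimum; the geometries were optimised in that medium too. For the passage of C6 from C8 to C3, the calculation finds a barrier that comes to 21.8 kcal/mol in electronic energy above the reactant at its lowest located minimum at ωB97M-V/def2-TZVP//B3LYP-D3(BJ)/ma-def2-SVP (with p functions on hydrogen) in a conductor-like polarizable continuum model of water.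

What becomes of that figure once the vibrations of the molecule enter? With the zero-point term, the step shows a barrier that comes to 19.7 kcal/mol in electronic energy with zero-point energy above the reactant at its lowest located minimum at ωB97M-V/def2-TZVP//B3LYP-D3(BJ)/ma-def2-SVP (with p functions on hydrogen) in a conductor-like polarizable continuum model of water. Enthalpy brings a barrier that comes to 19.9 kcal/mol in enthalpy above the reactant at its lowest located minimum at ωB97M-V/def2-TZVP//B3LYP-D3(BJ)/ma-def2-SVP (with p functions on hydrogen) in a conductor-like polarizable continuum model of water. Free energy with all modes harmonic gives a barrier that comes to 19.1 kcal/mol in free energy (harmonic, 1 atm) above the reactant at its lowest located minimum at ωB97M-V/def2-TZVP//B3LYP-D3(BJ)/ma-def2-SVP (with p functions on hydrogen) in a conductor-like polarizable continuum model of water. The treatment of the low modes is the next choice, and it leads to a barrier that comes to 19.5 kcal/mol in free energy (low modes after Grimme, 1 atm) above the reactant at its lowest located minimum at ωB97M-V/def2-TZVP//B3LYP-D3(BJ)/ma-def2-SVP (with p functions on hydrogen) in a conductor-like polarizable continuum model of water.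

Which reference state belongs to these free energies? A standard state is the reference concentration or pressure at which each dissolved species is taken when its free energy is quoted. With harmonic modes, the switch of standard state leads to a barrier that comes to 19.1 kcal/mol in free energy (harmonic, 1 M) above the reactant at its lowest located minimum at ωB97M-V/def2-TZVP//B3LYP-D3(BJ)/ma-def2-SVP (with p functions on hydrogen) in a conductor-like polarizable continuum model of water. With the low modes after Grimme, the same switch leads to a barrier that comes to 19.5 kcal/mol in free energy (low modes after Grimme, 1 M) above the reactant at its lowest located minimum at ωB97M-V/def2-TZVP//B3LYP-D3(BJ)/ma-def2-SVP (with p functions on hydrogen) in a conductor-like polarizable continuum model of water.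

What does the choice of method do when the structures stay fixed? One set of structures, the saddle point and the minima on both sides as optimised at B3LYP-D3(BJ)/ma-def2-SVP (with p functions on hydrogen), gives a barrier in electronic energy above the reactant at its lowest located minimum in a conductor-like polarizable continuum model of water of 19.3 kcal/mol at B3LYP-D3(BJ)/ma-def2-SVP (with p functions on hydrogen), 19.1 kcal/mol at PBE0-D3(BJ)/def2-TZVP, 22.3 kcal/mol at ωB97X-D/def2-TZVP and 21.8 kcal/mol at ωB97M-V/def2-TZVP.

And what part does the surrounding medium play in the barrier? Going from the gas phase to a conductor-like polarizable continuum model of water at B3LYP-D3(BJ)/ma-def2-SVP (with p functions on hydrogen), both on the geometries optimised in a conductor-like polarizable continuum model of water, in electronic energy, raises the barrier, counted from the reactant at its lowest located minimum, by 10.0 kcal/mol. For the other two media, going from the gas phase to a conductor-like polarizable continuum model of dichloromethane at B3LYP-D3(BJ)/ma-def2-SVP (with p functions on hydrogen), both on the geometries optimised in a conductor-like polarizable continuum model of water, in electronic energy, raises the barrier, counted from the reactant at its lowest located minimum, by 8.6 kcal/mol, and going from the gas phase to a conductor-like polarizable continuum model of acetonitrile at B3LYP-D3(BJ)/ma-def2-SVP (with p functions on hydrogen), both on the geometries optimised in a conductor-like polarizable continuum model of water, in electronic energy, raises the barrier, counted from the reactant at its lowest located minimum, by 9.8 kcal/mol.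

Where does the step lead beyond the saddle point? The step has a reaction energy that comes to -4.6 kcal/mol in electronic energy between the minima at the two ends of the path at ωB97M-V/def2-TZVP//B3LYP-D3(BJ)/ma-def2-SVP (with p functions on hydrogen) in a conductor-like polarizable continuum model of water. It also has a reaction energy that comes to -4.4 kcal/mol in electronic energy between the minima at the two ends of the path at B3LYP-D3(BJ)/ma-def2-SVP (with p functions on hydrogen) in a conductor-like polarizable continuum model of water.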